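The reaction `CS/[CH:7]=[CH:3]/[CH:4]=[CH2:6].Clc1ccccc1[CH:5]=[O:2]>>CS[C@@H:7]1[CH:3]=[CH:4][CH2:6][C@H:5](c2ccccc2Cl)[O:2]1` joins the diene `[CH2:6]=[CH:4]/[CH:3]=[CH:7]/SC`, which carries a methylthio group on C7, to the aldehyde `[O:2]=[CH:5]c1ccccc1Cl`. The other member of the pair uses the same diene with the aldehyde `[O:2]=[CH:5]C1CCC1`. In both members C6-C5 forms, C7-O2 forms, and the product is a six-membered ring containing O2. In the same step C5-O2 drops to a single bond, C3-C7 drops to a single bond, C6-C4 drops to a single bond, and C4-C3 rises to a double bond. The one change is the group on C5: 2-chlorophenyl in one member, cyclobutyl in the other. That group stands directly on the carbonyl carbon, an atom that gains a bond.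

The forecaster reasoned that the conjugated ring and the ortho chlorine of the 2-chlorophenyl group would lower the carbonyl's empty orbital and make C5 more electrophilic. The forecaster thought that the conjugation partly given up at the transition state would cost less than that lowered orbital would gain. The forecaster judged the cyclobutyl group to be a weak donor that would raise the empty orbital and make C5 less electrophilic. The forecaster concluded that the 2-chlorophenyl member would have the lower barrier, and it guessed the size of the gap.

Unless something else is named, an energy here is an electronic energy at ωB97M-V/def2-TZVP on geometries from B3LYP-D3(BJ)/def2-SVP in the gas phase and a barrier is counted from the separated molecules. As to the direction, the blind forecast that the 2-chlorophenyl member would have the lower barrier holds: the barrier in electronic energy above the separated molecules at ωB97M-V/def2-TZVP//B3LYP-D3(BJ)/def2-SVP in the gas phase for the 2-chlorophenyl member, 17.4 kcal/mol, is lower than that for the cyclobutyl member, 20.1 kcal/mol. For the size of the gap, the blind forecast of 2.0 kcal/mol for the gap by which the 2-chlorophenyl member would lie below the other, both barriers taken in electronic energy above the separated molecules at ωB97M-V/def2-TZVP//B3LYP-D3(BJ)/def2-SVP in the gas phase, came out 0.7 kcal/mol too small, which counts as a hit. The barrier in electronic energy above the separated molecules at ωB97M-V/def2-TZVP//B3LYP-D3(BJ)/def2-SVP in the gas phase of the cyclobutyl member lies 2.7 kcal/mol above that of the 2-chlorophenyl member.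

The 2-chlorophenyl member has an endo transition state with a ring of six reacting atoms, and the cyclobutyl member has an endo transition state with a ring of six reacting atoms as well. For the bonds and atoms of these structures, the charges are IAO charges and the bond orders are of Wiberg's kind, in the IAO basis, at B3LYP-D3(BJ)/def2-SVP. The group sits on C5, and the next bond to ask about is C6-C5, set against C7-O2. At the transition state of the 2-chlorophenyl member, C7-O2 is less advanced than C6-C5, and C6-C5 is further along than C7-O2 at the transition state of the cyclobutyl member. Along the path, the transition state is central in both members. Across the reacting atoms, the two members are about the same in the mean share of their change in bond order that the two forming bonds have made, the charge on C6, the charge on C7, the charge on C5, the charge on O2 and the synchronicity, all at the transition state. At the far end of the step stand the two ring products, and the reaction energy in electronic energy between the separate, relaxed molecules of the two sides at ωB97M-V/def2-TZVP//B3LYP-D3(BJ)/def2-SVP in the gas phase for the 2-chlorophenyl member, -26.9 kcal/mol, is higher than that for the cyclobutyl member, -28.0 kcal/mol. A second pair of barriers stands beside the first: the barrier in electronic energy above the separated molecules at B3LYP-D3(BJ)/def2-SVP in the gas phase for the cyclobutyl member, 15.2 kcal/mol, is higher than that for the 2-chlorophenyl member, 12.7 kcal/mol.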